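`C[SiH:3](C)[CH2:4]/[CH:1]=[CH:5]/C1OCCO1>>C[SiH:3](C)[C@H:5](C1OCCO1)[CH:1]=[CH2:4]`

`CC(C)(C)/[CH:5]=[CH:1]/[CH2:4][SiH:3](C)C>>CC(C)(C)[C@H:5]([SiH:3](C)C)[CH:1]=[CH2:4]`

The two reactions drawn here belong to one class: read from left to right, each is a 1,3-silyl shift of an allylsilane.

The two structures differ in the group on C5: a 1,3-dioxolan-2-yl group in the 1,3-dioxolan-2-yl member, a tert-butyl group in the tert-butyl member. The rest of the two reactants is identical. Si3 carries two methyl groups and one hydrogen and is bonded to the methylene carbon C4; C4 is joined to C1, and C1 is double-bonded to C5. In both reactions the bond Si3-C5 forms and the bond Si3-C4 breaks. C1-C5 drops to a single bond, and C4-C1 rises to a double bond. Si3 keeps its hydrogen and its two methyl groups. The changed group sits directly on C5, an atom that gains a bond to silicon. The 1,3-dioxolan-2-yl group is a five-membered ring of three carbons and two oxygens, attached through the carbon between the two oxygens. The tert-butyl group is a carbon bearing three methyl groups. In each product, C5 carries hydrogen, silicon, the changed group and C1, and C1 and C4 form a terminal vinyl group. Each product is an isomer of its reactant.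

Both members' barriers are counted from the reactant at its lowest located minimum; no lower barrier is named where the two lie within 1.0 kcal/mol; the barriers are given in electronic energy, all of them at B3LYP-D3(BJ)/def2-SVP; each structure is the one optimised in the gas phase, with the solvent model added by a single-point calculation. In the gas phase the barrier is 50.3 kcal/mol for the 1,3-dioxolan-2-yl member and 52.1 kcal/mol for the tert-butyl member: the 1,3-dioxolan-2-yl member has the lower barrier, by 1.8 kcal/mol. For the 1,3-dioxolan-2-yl member the barrier in a conductor-like polarizable continuum model of toluene is 50.0 kcal/mol, for the tert-butyl member it is 51.9 kcal/mol; the gap is 1.9 kcal/mol, and the lower barrier is the 1,3-dioxolan-2-yl member's. Between the gas phase and the conductor-like model of toluene the two barriers move by -0.3 kcal/mol (the 1,3-dioxolan-2-yl member) and -0.2 kcal/mol (the tert-butyl member); the gap, the tert-butyl member's barrier less the 1,3-dioxolan-2-yl member's, goes from +1.8 kcal/mol to +1.9 kcal/mol: a move of 0.1 kcal/mol. Over 245 counted pairs, made of 186 reactions of this class, 0.6 kcal/mol is the median size of a barrier's move and 0.2 kcal/mol that of a gap's; eight of ten gaps move by 0.5 kcal/mol or less; of the 158 pairs whose gap is called in the gas phase, the order in the conductor-like model of toluene is the same in 154, the reverse in none and too close to call in 4; this pair is one of those counted. As for a further pair of this class, the gap in the gas phase stands for the gap in the conductor-like model of toluene, give or take 0.5 kcal/mol in eight cases of ten; a single barrier is another matter: its median move, 0.6 kcal/mol, is at least twice the gap's, 0.2 kcal/mol; how true the continuum model is lies outside these numbers. Here the gap moves by 0.1 kcal/mol, which is within the allowance of 0.5 kcal/mol; the 1,3-dioxolan-2-yl member has the lower barrier in the gas phase and in the conductor-like model of toluene alike: the order holds.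

How often such an estimate holds was counted on some computed cases of the class; for further cases it may hold less often.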